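`Fc1ccccc1[C:7]#[N+:3][S-:9].CO[CH:8]=[CH2:5]>>CO[C@@H:8]1[S:9][N:3]=[C:7](c2ccccc2F)[CH2:5]1`

`Fc1ccccc1[C:7]#[N+:3][S-:9].C[CH:8]=[CH2:5]>>C[C@H:8]1[S:9][N:3]=[C:7](c2ccccc2F)[CH2:5]1`

One class holds both reactions shown: taken from left to right as drawn, either one is a 1,3-dipolar cycloaddition of a nitrile sulfide to an alkene.

The methoxy member and the methyl member share one left-hand molecule: a nitrile sulfide with an ortho-fluorophenyl ring on C7 and the atoms C7, N3 and S9 in a chain. C7 and N3 are joined by a triple bond, N3 carries a formal positive charge and S9 a formal negative charge. Beside it stands an alkene, whose double bond joins C8 to the methylene end C5. The right-hand side of each reaction is one molecule with no formal charges. That molecule holds a five-membered ring. The ring runs through S9, N3, C7, C5 and C8, and C8 is bonded back to S9. The right-hand side has two bonds that the left-hand side lacks: C7-C5 and S9-C8 form. C7-N3 drops from a triple to a double bond, and C5-C8 drops to a single bond. The one group that is changed is a methoxy group, bonded through its oxygen, in the methoxy member and a methyl group in the methyl member. On the left-hand side it is bonded to the alkene carbon C8. On the right-hand side it is bonded to the ring carbon C8, between S9 and C5. On each side, it stands directly on an atom whose bonds change.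

The same structures, optimised at B3LYP-D3(BJ)/def2-SVP, are used for both kinds of energy, and the harmonic frequencies come from that level; lower means further towards the negative; at 1.0 kcal/mol or less apart, two reaction energies are too close to call; right-hand side less left-hand side, taken between the separate, relaxed molecules of the two sides: that is either member's reaction energy; neither the level nor the medium changes: each number is a reaction energy at B3LYP-D3(BJ)/def2-SVP in the gas phase; in the free energies the temperature is 298.15 K and each molecule is an ideal gas at 1 atm; a product that is one molecule has less free motion than the two reactants had, and only the free energy counts that loss of entropy.

The reaction energies in electronic energy are -43.1 kcal/mol (the methoxy member) and -45.8 kcal/mol (the methyl member); the difference comes to 2.7 kcal/mol, and the lower value belongs to the methyl member.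

For the reaction energy in free energy the calculation returns -26.4 kcal/mol for the methoxy member and -28.2 kcal/mol for the methyl member; the two differ by 1.8 kcal/mol, with the methyl member the lower.

On paper, the methyl member's reaction forwards and the methoxy member's backwards add up to an exchange, whose energy is the methyl member's reaction energy less the methoxy member's.

The step from electronic energy to free energy changes the reaction energy of the methoxy member by +16.7 kcal/mol and that of the methyl member by +17.6 kcal/mol: the difference goes from -2.7 kcal/mol to -1.8 kcal/mol, a change of 0.9 kcal/mol.

Within the class (1,131 counted pairs from 621 reactions), signs aside, the median is 17.4 kcal/mol for a reaction energy's shift and 0.7 kcal/mol for a difference's change, and 1.4 kcal/mol bounds the change in eight pairs out of ten; of 879 pairs with a lower member in electronic energy, that member is still the lower in free energy in 802, the other one in none, and the call is too close in 77; this pair is part of that count.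

In the case of one more pair from this class, no correction is applied: the difference in electronic energy is taken over in free energy, and eight times out of ten that misses by 1.4 kcal/mol or less; the lower member stays the lower in 802 of 879 pairs that can be ranked; single reaction energies are shifted at least twice as much, 17.4 kcal/mol against 0.7 kcal/mol in the median; the 1.4 kcal/mol reflects how the differences scatter, not how accurate the harmonic treatment is.

For this pair the rule is off by 0.9 kcal/mol, a miss within the 1.4 kcal/mol that covers eight pairs in ten; in electronic energy as in free energy, the lower reaction energy belongs to the methyl member.

How often such an estimate holds was counted on some computed cases of the class; for further cases it may hold less often.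

B3LYP-D3(BJ)/def2-SVP puts the electronic reaction energies too high: on the same geometries ωB97M-V/def2-TZVP gives -51.3 kcal/mol for the methoxy member and -53.3 kcal/mol for the methyl member.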